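What does this propargyl sulfinate do at its reacting atoms, and what margin belongs on its barrier?

Look at the groups on the reacting atoms, as drawn in `O=[S@:2](c1ccccn1)[O:3][CH2:6][C:4]#[CH:9]>>O=[S@@:2](c1ccccn1)([CH:9]=[C:4]=[CH2:6])=[O:3]`. The step drawn here, read from left to right, is a [2,3] rearrangement of a propargyl sulfinate to an allenyl sulfone.

In the reactant, S2 carries a pyridine ring, bonded through the ring carbon next to the nitrogen, and an oxygen drawn double, and it is joined to O3 by a single bond. O3 is bonded to C6, a methylene carbon, and C6 is joined to C4, an alkyne carbon. C9 is the terminal alkyne carbon and bears one hydrogen. In the product, S2 is the centre of a sulfone, with two oxygens drawn double, the pyridine ring and C9 around it. C9 is the hydrogen-bearing end of an allene, C4 is its middle carbon and C6 is its methylene end. The C9-S2 bond forms and the C6-O3 bond breaks. C4-C6 rises to a double bond, and O3-S2 rises to a double bond. C9-C4 is drawn triple in the reactant and double in the product. At the saddle point the reacting atoms form a ring of five atoms.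

As its zero a barrier has the reactant at its lowest located minimum; a solvent model enters by single points alone, on the geometries optimised in the gas phase; the level is B3LYP-D3(BJ)/def2-SVP throughout, and the kind of energy is electronic. The barrier of this step is 35.1 kcal/mol in the gas phase, 33.9 kcal/mol in a conductor-like polarizable continuum model of toluene; that makes a shift of -1.2 kcal/mol. Across the 79 steps counted in this class, the same change of medium shifts the barrier by -1.0 kcal/mol in the median, and by -1.6 kcal/mol to -0.7 kcal/mol in eight of ten; this step, itself counted, lies within that span. Turning to a further step of this class, its barrier in the gas phase less 1.0 kcal/mol stands for the one in the conductor-like model of toluene; the margin on that is 0.6 kcal/mol, the span's greatest distance from the median; that margin is on the change of medium alone; the margin of this class is larger than half of its median shift (0.6 kcal/mol against 1.0 kcal/mol): in eight of ten counted steps the barrier shifts the same way, by -1.6 kcal/mol at one end and -0.7 kcal/mol at the other. Worked through for this step, 35.1 kcal/mol less 1.0 kcal/mol equals 34.1 kcal/mol; in the conductor-like model of toluene the calculation finds 33.9 kcal/mol, a distance of 0.2 kcal/mol, inside the margin; the barrier in the gas phase, left as it is, lies 1.2 kcal/mol from the value computed in the conductor-like model of toluene.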